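`C[Se][C@H]1C[C@@H:4]2[CH:8]=[CH:2][C@H:5]1[N:7]=[N:9]2>>C[Se][C@H]1C[CH:4]=[CH:8][CH:2]=[CH:5]1.[N:9]#[N:7]`

`C1CC1[C@@H]1C[C@H:4]2[CH:8]=[CH:2][C@@H:5]1[N:7]=[N:9]2>>C1CC1[C@@H]1C[CH:4]=[CH:8][CH:2]=[CH:5]1.[N:9]#[N:7]`

The two reactions shown share their class: either one, taken from left to right as drawn, is a retro-Diels-Alder loss of dinitrogen from the bridged adduct of an azine and an alkene or allene.

The single change between the two structures is one group: the methylseleno member carries a methylseleno group where the cyclopropyl member carries a cyclopropyl group, attached through selenium in the one and through a carbon of the three-membered ring in the other. On the left-hand side of each reaction stands one bicyclic molecule. Its bridgehead carbons are C4 and C5, and three bridges join them: the alkene carbons C8 and C2, the nitrogens N9 and N7, and a saturated bridge of a methylene and the carbon bearing the group. On the right-hand side stand two molecules: dinitrogen and a six-membered carbon ring with two double bonds. In both reactions C4-N9 and N7-C5 break. C4-C8 rises to a double bond, and so does C5-C2. C2-C8 drops to a single bond, and N9-N7 rises to a triple bond. The group sits next to a reacting atom: its ring carbon is bonded to C5 on both sides. The methylene stands between that carbon and C4, so the group is two bonds away from C4.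

What is compared throughout is the reaction energy at B3LYP-D3(BJ)/def2-SVP in the gas phase; both reaction energies are defined alike: the difference between the separate, relaxed molecules of the two sides, with the left-hand side subtracted; which member has the lower, that is the more negative, reaction energy is said only for differences above 1.0 kcal/mol; the four numbers rest on the structures optimised at B3LYP-D3(BJ)/def2-SVP, on which the harmonic frequencies are computed at the same level; each free energy is that of ideal gases at 1 atm and 298.15 K; where one molecule becomes two, vibration is traded for the free motion of a further molecule, and the entropy so gained puts the reaction energy in free energy below the electronic one.

The methylseleno member has a reaction energy of -38.3 kcal/mol in electronic energy, the cyclopropyl member one of -34.4 kcal/mol; the difference comes to 3.9 kcal/mol, and the lower value belongs to the methylseleno member.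

In free energy the methylseleno member shows a reaction energy of -53.3 kcal/mol, the cyclopropyl member one of -49.5 kcal/mol, so that the methylseleno member lies 3.8 kcal/mol lower.

Run the cyclopropyl member's reaction forwards and the methylseleno member's backwards, on paper: the energy of that exchange is the cyclopropyl member's reaction energy less the methylseleno member's.

The step from electronic energy to free energy changes the reaction energy of the methylseleno member by -15.0 kcal/mol and that of the cyclopropyl member by -15.1 kcal/mol; the difference between the two changes by 0.1 kcal/mol, from +3.9 kcal/mol to +3.8 kcal/mol.

The count for this class covers 416 pairs built from 385 reactions: the median sizes are 15.3 kcal/mol for the shift of a reaction energy and 0.2 kcal/mol for the change of a difference; in eight pairs out of ten the change stays at 0.4 kcal/mol or less; for the 191 pairs that can be ranked in electronic energy, the ranking in free energy is the same in 174, reversed in none and too close to call in 17; this pair is one of the pairs counted for the class.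

If a further pair from the class is to be judged, the difference in electronic energy serves as the estimate in free energy, to within 0.4 kcal/mol eight times out of ten; in 174 of the 191 ranked pairs the lower member stays the same; for a single reaction energy the median shift is 15.3 kcal/mol: at least twice a difference's 0.2 kcal/mol; what is measured is the change of the kind of energy, not the error of the harmonic treatment.

Carried over unchanged, this pair's difference would be off by 0.1 kcal/mol, within the 0.4 kcal/mol allowed; the methylseleno member stays the lower member, in electronic energy and in free energy.

How often such an estimate holds was counted on some computed cases of the class; for further cases it may hold less often.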